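Which ring of atoms holds the bonds that change? To answer that, the step has to stand on the page: `CC[C:1]1=[CH:5][CH:8]=[CH:2]C1.CCC[CH:3]=[O:9]>>CCC[C@H:3]1[C@@H:2]2C[C@@:1](CC)([CH:5]=[CH:8]2)[O:9]1`. The step drawn here, read from left to right, is a hetero-Diels-Alder reaction of a diene with a heterodienophile.

What can be read off the drawing? The left partner is a five-membered carbon ring with an ethyl group on C1. C1 and C5 share a double bond, as do C8 and C2, and a single bond joins C5 to C8. The right partner is an aldehyde, with a propyl group on C3 and a double bond between C3 and O9. Two bonds form across the arrow. C2-C3 is one new bond, and C1-O9 is the other. C8-C5 rises to a double bond. C2-C8 drops to a single bond, C5-C1 drops to a single bond and C3-O9 drops to a single bond.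

What ring do those labels trace? At the saddle point the reacting atoms form a ring of six atoms: C1, C5, C8, C2, C3 and O9. Its shape is endo, with propyl as the reference group.

Where was that saddle point located? It and the minima on both sides were optimised at B3LYP-D3(BJ)/def2-SVP in gas phase, and every other level named here is a single point on those geometries. Three questions stay open. How high is the barrier at the geometry's own level? What does each other level give for the same structures? How far does each of those numbers lie from the reference?

An energy means nothing until its terms are fixed: unless something else is named, barriers are counted from the separated molecules and given in electronic energy, in the gas phase, at B3LYP-D3(BJ)/def2-SVP. The calculation finds for this step a barrier that comes to 15.5 kcal/mol in electronic energy above the separated molecules at B3LYP-D3(BJ)/def2-SVP in the gas phase.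

Is that number bound to its level? A single point with the dispersion term left out of the recipe carries a barrier that comes to 22.9 kcal/mol in electronic energy above the separated molecules at B3LYP/def2-SVP//B3LYP-D3(BJ)/def2-SVP in the gas phase. Another basis set brings a barrier that comes to 14.1 kcal/mol in electronic energy above the separated molecules at B3LYP-D3(BJ)/6-31G(d)//B3LYP-D3(BJ)/def2-SVP in the gas phase. A second functional then has a barrier that comes to 19.4 kcal/mol in electronic energy above the separated molecules at ωB97X-D/6-311+G(d,p)//B3LYP-D3(BJ)/def2-SVP in the gas phase. With its other basis set, that functional has a barrier that comes to 20.9 kcal/mol in electronic energy above the separated molecules at ωB97X-D/def2-TZVP//B3LYP-D3(BJ)/def2-SVP in the gas phase.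

What separates the two ends of the step? The drawing leaves that open. The reference is a reaction energy of -10.4 kcal/mol in electronic energy between the separate, relaxed molecules of the two sides at B3LYP-D3(BJ)/def2-SVP in the gas phase. Beside it stand a reaction energy of -2.7 kcal/mol in electronic energy between the separate, relaxed molecules of the two sides at B3LYP/def2-SVP//B3LYP-D3(BJ)/def2-SVP in the gas phase and a reaction energy of -11.0 kcal/mol in electronic energy between the separate, relaxed molecules of the two sides at B3LYP-D3(BJ)/6-31G(d)//B3LYP-D3(BJ)/def2-SVP in the gas phase. The remaining two single points carry a reaction energy of -10.8 kcal/mol in electronic energy between the separate, relaxed molecules of the two sides at ωB97X-D/6-311+G(d,p)//B3LYP-D3(BJ)/def2-SVP in the gas phase and a reaction energy of -9.7 kcal/mol in electronic energy between the separate, relaxed molecules of the two sides at ωB97X-D/def2-TZVP//B3LYP-D3(BJ)/def2-SVP in the gas phase.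

How far, then, does each barrier lie from the reference, taken in the same order? With B3LYP-D3(BJ)/def2-SVP as the reference, B3LYP/def2-SVP//B3LYP-D3(BJ)/def2-SVP gives a barrier, counted from the separated molecules, that is 7.4 kcal/mol higher, in electronic energy in the gas phase. Next, with B3LYP-D3(BJ)/def2-SVP as the reference, B3LYP-D3(BJ)/6-31G(d)//B3LYP-D3(BJ)/def2-SVP gives a barrier, counted from the separated molecules, that is 1.4 kcal/mol lower, in electronic energy in the gas phase. Then, with B3LYP-D3(BJ)/def2-SVP as the reference, ωB97X-D/6-311+G(d,p)//B3LYP-D3(BJ)/def2-SVP gives a barrier, counted from the separated molecules, that is 3.9 kcal/mol higher, in electronic energy in the gas phase. Finally, with B3LYP-D3(BJ)/def2-SVP as the reference, ωB97X-D/def2-TZVP//B3LYP-D3(BJ)/def2-SVP gives a barrier, counted from the separated molecules, that is 5.4 kcal/mol higher, in electronic energy in the gas phase.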